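Draw the phenoxy substrate and start at the alkene: `[N:6]#[C:9][O:8][CH2:2]/[CH:5]=[CH:1]\Oc1ccccc1` has the phenoxy oxygen on C1, one end of the double bond C1-C5. At the other end of the allyl chain, C2 is a methylene carbon bearing O8, and O8 carries the cyano group, with C9 bonded to N6. The second substrate, `CC(C)O/[CH:1]=[CH:5]\[CH2:2][O:8][C:9]#[N:6]`, has the same chain and the same cyano group; the one change is an isopropoxy group on C1 in place of the phenoxy group. Drawn out for the phenoxy member, the step is `c1ccc(O/[CH:1]=[CH:5]\[CH2:2][O:8][C:9]#[N:6])cc1>>c1ccc(O[C@@H:1]([N:6]=[C:9]=[O:8])[CH:5]=[CH2:2])cc1`. The isopropoxy member is drawn with the same bond changes. N6-C1 forms and O8-C2 breaks, while C2-C5 and O8-C9 rise to double bonds, C5-C1 drops to a single bond and N6-C9 drops from a triple to a double bond. The reacting atoms form a ring of six atoms at the transition state. The one change sits on C1, an atom that takes on a new bond.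

From these drawings one would expect the allyl part to carry a partial positive charge at the transition state. A lone pair on the oxygen at C1 should then help that part by feeding it electron density. The forecaster reasoned that the isopropoxy oxygen would be the stronger donor. It reasoned that the phenoxy oxygen would share its lone pair with the ring. The forecaster expected the isopropoxy member to lie below the other by a definite gap.

The level is ωB97M-V/def2-TZVP//B3LYP-D3(BJ)/def2-SVP in the gas phase, the energies are given in electronic energy and a barrier is counted from the reactant at its lowest located minimum, unless something else is named. The blind forecast that the isopropoxy member would have the lower barrier holds: the barrier in electronic energy above the reactant at its lowest located minimum at ωB97M-V/def2-TZVP//B3LYP-D3(BJ)/def2-SVP in the gas phase for the isopropoxy member, 13.1 kcal/mol, is lower than that for the phenoxy member, 14.2 kcal/mol. Put as one figure between the members, the barrier in electronic energy above the reactant at its lowest located minimum at ωB97M-V/def2-TZVP//B3LYP-D3(BJ)/def2-SVP in the gas phase of the phenoxy member lies 1.1 kcal/mol above that of the isopropoxy member. On the size of that gap, the blind forecast of 2.0 kcal/mol for the gap by which the isopropoxy member would lie below the other, both barriers taken in electronic energy above the reactant at its lowest located minimum at ωB97M-V/def2-TZVP//B3LYP-D3(BJ)/def2-SVP in the gas phase, came out 0.9 kcal/mol too large, which counts as a hit.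

The transition states come next, with the bonds taken one at a time. By bond order is meant the Wiberg bond order in the IAO basis, by charge the IAO charge, at B3LYP-D3(BJ)/def2-SVP. The change stands on C1, and the bond to ask about then is the new one there. At that bond, N6-C1 at the transition state of the isopropoxy member, 2.71 Å, is longer than that bond at the transition state of the phenoxy member, 2.66 Å. Then comes the bond that breaks at the other end of the chain. The phenoxy member has an O8-C2 distance of 2.07 Å at the transition state of the phenoxy member, and the isopropoxy member has an O8-C2 distance of 2.04 Å at the transition state of the isopropoxy member. Taking each member by itself, O8-C2 is further along than N6-C1 at the transition state of the phenoxy member, and O8-C2 is further along than N6-C1 at the transition state of the isopropoxy member. Along the path as a whole, the transition state is early in both members. Among the atoms that carry the reacting bonds, the two members are about the same in the charge on N6, the charge on O8, the charge on C2 and the charge on C1, all at the transition state.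

Where the step ends, the reaction energy in electronic energy between the reactant and the product, each at its lowest located minimum at ωB97M-V/def2-TZVP//B3LYP-D3(BJ)/def2-SVP in the gas phase for the phenoxy member, -25.2 kcal/mol, is lower than that for the isopropoxy member, -23.0 kcal/mol. For a last look at the barriers, the barrier in electronic energy above the reactant at its lowest located minimum at B3LYP-D3(BJ)/def2-SVP in the gas phase for the isopropoxy member, 9.3 kcal/mol, and that for the phenoxy member, 10.0 kcal/mol, are about the same.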